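A: What does this step cost? `[C@@H]1(C(=O)O)CSc2n1c(cc(c2C1CC1)CO[c:2]1c2c(cc[cH:6]1)cccc2)=O.[CH3:3]>>C1C(C1)c1c2n([C@H](C(O)=O)CS2)c(cc1CO[C:2]1=c2c(=C[CH][C@@H:6]1[CH3:3])cccc2)=O`

B: What kind of step is that?

A: The change drawn is an addition of a small carbon radical to a ring carbon of a six-membered aromatic ring.

B: Which bonds change?

A: C6-C3 forms, a new bond between the methyl carbon and a ring carbon. C2-C6 becomes a single bond.

B: What sits on those two ring atoms?

A: In the substrate, C6 bears one hydrogen and C2 bears the ether oxygen. A methylene link runs from that oxygen to the fused ring system with the carboxylic acid and the cyclopropyl group.

B: And in the product?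

A: C6 carries both the hydrogen and the methyl group. The ring carbon next to C6 is drawn with the unpaired electron, and C2 has a double bond to a ring-fusion carbon.

B: How close are C6 and C3 in the transition structure, and how long is the ring bond there?

A: The saddle point has C6-C3 of length 2.22 Å in the transition structure and C2-C6 measuring 1.39 Å in the transition state.

B: What stands on either side of that ring bond value?

A: On the two sides stand C2-C6 measuring 1.37 Å at the path's reactant end and C2-C6 measuring 1.50 Å at the product end of the path. The new bond in the product picture shows C6-C3 of length 1.55 Å in the path's last minimum.

B: Now the energy. How high is the climb?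

A: For the energies, gas-phase free energy (Grimme's treatment of low modes, 298 K, 1 atm) is meant, measured from the isolated molecules. The source of both energies and geometries is a neural network potential, OrbMol v2. The computation gives an 18.6 kcal/mol barrier. The barrier rests on one starting conformer.

B: And how do the two sides compare?

A: Computed for this step is a reaction energy of -6.2 kcal/mol between the separated, relaxed molecules of both sides. The potential mimics ωB97M-V/def2-TZVPD. To match DFT on similar steps, the energy of the separated reactants was raised by four tenths of a kcal/mol.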